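I start with the drawing: `CCC(=O)/[CH:3]=[CH:5]\[CH2:8][O:2][C:1]#[N:6]>>CCC(=O)[C@H:3]([CH:5]=[CH2:8])[N:6]=[C:1]=[O:2]`. C3 carries the ketone carbonyl group and is doubly bonded to C5. C8 is a methylene end, bonded to C5 and to O2. O2 carries C1, and C1 is triply bonded to the terminal N6. So O2, C1 and N6 make up one cyanate group, and it hangs on C8.

What must change? N6-C3 forms and O2-C8 breaks. C5-C3 drops to a single bond. C8-C5 rises to a double bond. C1-O2 rises to a double bond. N6-C1 is triple on the left and double on the right.

As drawn, from left to right, this step is a [3,3]-sigmatropic rearrangement of an allylic cyanate or thiocyanate to an isocyanate or isothiocyanate.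

At the transition state the reacting atoms form a ring of six atoms. The ketone carbonyl group there is s-cis to the reacting C3-C5 double bond.

What height should the barrier have, from the structures alone? The forecaster reasoned that N6 would be the nucleophilic end of the cyanate group. It reasoned that the ketone would leave C3 electron-poor, mistaking C3 for the electrophilic end of the alkene, which in this enone is the β carbon, C5. From that mistaken premise, the forecaster expected the ketone to accept charge as N6 arrives at C3. It reasoned that this help should bring the barrier down. It argued that the carbon-oxygen bond of a cyanate should be weak.

And the energy of the whole step? The forecaster expected the change from cyanate to isocyanate to release a lot of energy. It expected the product to lose the conjugation between ketone and alkene, and that loss should give part of it back. It thought the new carbon-nitrogen bond next to the carbonyl should help somewhat. The forecaster concluded that the step should release energy on balance.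

Now I need numbers. I fix the count: unless something else is named, barriers are counted from the reactant at its lowest located minimum and given in electronic energy, in the gas phase, at ωB97M-V/def2-TZVP//B3LYP-D3(BJ)/def2-SVP.

The calculation finds a 20.4 kcal/mol barrier above the reactant at its lowest located minimum, in electronic energy at ωB97M-V/def2-TZVP//B3LYP-D3(BJ)/def2-SVP in the gas phase.

The blind forecast of 22.0 kcal/mol for the barrier in electronic energy above the reactant at its lowest located minimum at ωB97M-V/def2-TZVP//B3LYP-D3(BJ)/def2-SVP in the gas phase came out 1.6 kcal/mol too high, which counts as a hit.

Next I ask where the count starts. The reactant end of the path is a starting point of its own. From there I get a 19.2 kcal/mol barrier above the minimum at the reactant end of the path, in electronic energy at ωB97M-V/def2-TZVP//B3LYP-D3(BJ)/def2-SVP in the gas phase.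

Now I keep the geometries and change the level. The barrier in electronic energy above the reactant at its lowest located minimum in the gas phase, always with the saddle point and the minima on both sides as optimised at B3LYP-D3(BJ)/def2-SVP, comes to 15.2 kcal/mol at B3LYP-D3(BJ)/def2-SVP, 17.8 kcal/mol at B3LYP/6-31G(d), 13.9 kcal/mol at B3LYP-D3(BJ)/def2-TZVP, 24.2 kcal/mol at M06-2X/6-31G(d) and 20.4 kcal/mol at ωB97M-V/def2-TZVP.

I take the shifts one at a time. With B3LYP-D3(BJ)/def2-SVP as the reference, B3LYP/6-31G(d)//B3LYP-D3(BJ)/def2-SVP gives a barrier, counted from the reactant at its lowest located minimum, that is 2.6 kcal/mol higher, in electronic energy in the gas phase.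

Next, with B3LYP-D3(BJ)/def2-SVP as the reference, B3LYP-D3(BJ)/def2-TZVP//B3LYP-D3(BJ)/def2-SVP gives a barrier, counted from the reactant at its lowest located minimum, that is 1.3 kcal/mol lower, in electronic energy in the gas phase.

Then, with B3LYP-D3(BJ)/def2-SVP as the reference, M06-2X/6-31G(d)//B3LYP-D3(BJ)/def2-SVP gives a barrier, counted from the reactant at its lowest located minimum, that is 9.0 kcal/mol higher, in electronic energy in the gas phase.

The continuum media come last, and I go through them in turn. Going from the gas phase to a conductor-like polarizable continuum model of acetonitrile at B3LYP-D3(BJ)/def2-SVP, in electronic energy, moves the barrier, counted from the reactant at its lowest located minimum, by 0.7 kcal/mol: the two values count as about the same.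

Likewise, going from the gas phase to the SMD (solvation model based on density) continuum model of acetonitrile at B3LYP-D3(BJ)/def2-SVP, in electronic energy, moves the barrier, counted from the reactant at its lowest located minimum, by 0.3 kcal/mol: the two values count as about the same.

For the other medium, going from the gas phase to a conductor-like polarizable continuum model of toluene at B3LYP-D3(BJ)/def2-SVP, in electronic energy, moves the barrier, counted from the reactant at its lowest located minimum, by 0.5 kcal/mol: the two values count as about the same.

And again, going from the gas phase to the SMD (solvation model based on density) continuum model of toluene at B3LYP-D3(BJ)/def2-SVP, in electronic energy, moves the barrier, counted from the reactant at its lowest located minimum, by 0.1 kcal/mol: the two values count as about the same.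

Where does the step lead?

The path ends with a reaction energy of -27.1 kcal/mol between the minima at the two ends of the path, in electronic energy at ωB97M-V/def2-TZVP//B3LYP-D3(BJ)/def2-SVP in the gas phase.

The step shows a reaction energy of -29.6 kcal/mol between the minima at the two ends of the path, in electronic energy at B3LYP-D3(BJ)/def2-SVP in the gas phase.

I also note a reaction energy of -25.9 kcal/mol between the reactant and the product, each at its lowest located minimum, in electronic energy at ωB97M-V/def2-TZVP//B3LYP-D3(BJ)/def2-SVP in the gas phase.

The blind forecast of -23.0 kcal/mol for the reaction energy in electronic energy between the reactant and the product, each at its lowest located minimum at ωB97M-V/def2-TZVP//B3LYP-D3(BJ)/def2-SVP in the gas phase came out 2.9 kcal/mol too high.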